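Two bonds change in `C=[CH:9]/[N+:2](=C\N)[O-:4]>>C=[CH:9][O:4]/[N:2]=C/N`: C9-O4 forms and C9-N2 breaks. A carbon-oxygen bond forms and a carbon-nitrogen bond breaks: this step and the other members of its class, steps that start from one molecule, taken from a public data set and computed anew, share this pattern of bonds. The class takes in which changing bonds share an atom and leaves out all else in a structure; in size the members go up to 10 non-hydrogen atoms. The reactant is a nitrone, a neutral molecule drawn with a formal positive charge on N2 and a formal negative charge on O4. N2 has three neighbours: C9, O4 and a carbon joined to it by a double bond, which bears one hydrogen and an amino group. C9 is the inner carbon of a vinyl group, with one hydrogen and a double bond to a terminal methylene carbon. O4 is terminal, singly bonded to N2. C9 is the atom common to both changing bonds, and the atoms at their other ends, N2 and O4, are directly bonded to each other. In the product, the new C9-O4 bond makes O4 a two-coordinate oxygen between the vinyl group and N2, N2 bears no vinyl group, and neither atom carries a formal charge. Geometries from B3LYP-D3(BJ)/def2-SVP; on them electronic energies in the gas phase, barriers from the minimum at the reactant end of the path. The barrier of this step: 44.0 kcal/mol at M06-2X/def2-TZVP; 43.8 kcal/mol at ωB97M-V/def2-TZVP; the move, -0.2 kcal/mol. The class's own record, 145 steps computed alike: a median move of -2.1 kcal/mol, eight of ten from -3.2 kcal/mol to +0.1 kcal/mol: this step lies inside that span. A median move of -2.1 kcal/mol is less than the scatter around it: the allowance counts for more than the median; what carries over to a next step computed alike is the barrier at M06-2X/def2-TZVP plus the class's median, with an allowance of 2.2 kcal/mol, as an estimate of the barrier at ωB97M-V/def2-TZVP: in the class itself that held for eight of ten or more of the steps. Left as it stands, this step's 44.0 kcal/mol at M06-2X/def2-TZVP lies 0.2 kcal/mol from its barrier at ωB97M-V/def2-TZVP; adding the median gives 41.9 kcal/mol and leaves 1.9 kcal/mol: within the allowance; here the barrier at M06-2X/def2-TZVP taken as it is lies nearer than the sum. This step belongs to the 145 steps counted.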